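Start with what the drawing alone can tell. The reactant `O=[C:6]1[CH2:4][C:8](c2ccccc2Cl)=[CH:9][CH2:2][O:1]1` is a six-membered ring with one ring oxygen, O1. C6 carries the exocyclic carbonyl oxygen and is bonded to O1 and to the methylene carbon C4. C4 is also bonded to C8. C8 bears an aryl ring with a chlorine next to the point of attachment, and C8 is double-bonded to C9. C9 is joined to the second methylene carbon, C2, and C2 is bonded to O1, which completes the ring.

As drawn, from left to right, this step is a retro-hetero-Diels-Alder loss of carbon dioxide from a 3,6-dihydro-2-pyranone to a diene.

What has to change can also be read from the drawing. C4-C6 breaks. C2-O1 breaks. O1-C6 rises to a double bond, and C6 leaves with its two oxygens as carbon dioxide, `O=C=O`. C4-C8 rises to a double bond, C9-C2 rises to a double bond, and C8-C9 drops to a single bond. That leaves the diene `C=CC(=C)c1ccccc1Cl`.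

How hard should this be, judged from the structures alone? The forecaster reasoned that two sigma bonds would have to break with only limited compensation from the forming pi system. It argued that carbon dioxide would be a reluctant partner in the reverse addition. The forecaster concluded that the barrier would reflect this poor return.

Which bond should give way sooner? The forecaster reasoned that stretching the polar C2-O1 would build charge on oxygen that the carbonyl group could stabilise. It reasoned that the less polar C4-C6 would gain little from such help. The forecaster concluded that C2-O1 should lead within one motion and that C4-C6 should follow.

Where should the saddle point lie? The forecaster thought that two strong sigma bonds would need to lengthen before the product pi bonds could compensate, and it expected a late transition state. How many stages should the path have? The forecaster expected a single stage through one transition state, with no intermediate.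

Each of those claims now needs a test against the calculation, and a test needs agreed terms. The level is B3LYP-D3(BJ)/def2-SVP in the gas phase and the energies are given in electronic energy, unless something else is named; a barrier is counted from the minimum at the reactant end of the path. By bond order is meant the Wiberg bond order in the IAO basis, by charge the IAO charge.

What do the two breaking ring bonds look like at the first point worth checking? At 3% of the stretch of the path in which the bonds change the electronic energy at B3LYP-D3(BJ)/def2-SVP in the gas phase is 11.7 kcal/mol above the minimum at the reactant end of the path, with C4-C6 at 1.52 Å (bond order 0.94), C2-O1 at 1.61 Å (0.84).

Now the summit: how much energy does the saddle point demand? The calculation finds a 36.1 kcal/mol barrier in electronic energy above the minimum at the reactant end of the path at B3LYP-D3(BJ)/def2-SVP in the gas phase. Beside it stands a 42.3 kcal/mol barrier in electronic energy above the minimum at the reactant end of the path at ωB97M-V/def2-TZVP//B3LYP-D3(BJ)/def2-SVP in the gas phase. On the height, the blind forecast of 42.0 kcal/mol for the barrier in electronic energy above the minimum at the reactant end of the path at B3LYP-D3(BJ)/def2-SVP in the gas phase was 5.9 kcal/mol too high.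

Where does that summit sit along the stretch? The transition state comes at 51% of the stretch of the path in which the bonds change. The position: the blind forecast that the transition state would be late does not hold: judged by how far the bond changes have come, the transition state is central.

Which of the two bonds has moved on at the saddle point? C2-O1 is further along than C4-C6 at the transition state. Does a single point tell the whole story, or do the midpoints of the two changes show the same thing? C2-O1 reaches half of its change at 37% of the stretch of the path in which the bonds change, while C4-C6 reaches half of its change at 64% of that stretch. As to the sequence, the blind forecast that C2-O1 would change before C4-C6 along the path holds: along the path C4-C6 lags behind C2-O1.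

How many stages does the path have? The forecast that the path would run in one stage holds: the path has a single stage.

One more check remains on the far side of the summit, with the same two bonds in view. At 77% of the stretch of the path in which the bonds change the electronic energy at B3LYP-D3(BJ)/def2-SVP in the gas phase is 27.9 kcal/mol above the minimum at the reactant end of the path, with C4-C6 at 2.03 Å (bond order 0.29), C2-O1 at 2.44 Å (0.06).

The point at 77% of that stretch is not the path's end: its energy stands 27.6 kcal/mol above the minimum at the product end of the path. The step has a reaction energy in electronic energy between the minima at the two ends of the path at B3LYP-D3(BJ)/def2-SVP in the gas phase that comes to 0.3 kcal/mol.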